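`C[C:7](=[O:2])[N:8](C)[SiH2:9]CC#N>>C/[C:7]([O:2][SiH2:9]CC#N)=[N:8]\C`

`C[C:7](=[O:2])[N:8](C)[SiH2:9]C(F)(F)F>>C/[C:7]([O:2][SiH2:9]C(F)(F)F)=[N:8]\C`

The two reactions drawn here belong to one class: read from left to right, each is a 1,3-shift of a silyl group from nitrogen to oxygen.

The single change between the two structures is the group on Si9. In the cyanomethyl member that group is cyanomethyl, joined to silicon through a methylene carbon that carries the cyano group; in the trifluoromethyl member it is trifluoromethyl, joined to silicon through a carbon that carries three fluorine atoms. The rest of the drawing is the same in both. Each reactant is an acetamide: C7 bears a methyl group, a double bond to O2 and a single bond to N8, and N8 bears a methyl group and the silyl group. Si9 carries two hydrogen atoms besides the varied group. In both reactions Si9-O2 forms and Si9-N8 breaks, while N8-C7 rises to a double bond and C7-O2 drops to a single bond. The varied group stands directly on Si9, the atom at which both of these silicon bonds change, and none of its own bonds is redrawn. Each product is a silyl imidate: C7 and N8 each keep their methyl group, and O2 now bears the silyl group, with the varied group still on Si9.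

Both media use one set of geometries, optimised in the gas phase; no lower barrier is named where the two lie within 1.0 kcal/mol; every barrier below is an electronic energy at B3LYP-D3(BJ)/def2-SVP; the zero of both barriers is the reactant at its lowest located minimum.

For the cyanomethyl member the barrier in the gas phase is 12.2 kcal/mol, for the trifluoromethyl member it is 9.1 kcal/mol: the two lie 3.1 kcal/mol apart, and the trifluoromethyl member has the lower barrier.

In a conductor-like polarizable continuum model of acetonitrile one finds a barrier of 13.4 kcal/mol for the cyanomethyl member and of 8.9 kcal/mol for the trifluoromethyl member; between the two lies a gap of 4.5 kcal/mol, the trifluoromethyl member being the lower.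

Between the gas phase and the conductor-like model of acetonitrile the two barriers move by +1.2 kcal/mol (the cyanomethyl member) and -0.2 kcal/mol (the trifluoromethyl member); the gap, the trifluoromethyl member's barrier less the cyanomethyl member's, goes from -3.1 kcal/mol to -4.5 kcal/mol: a move of 1.4 kcal/mol.

For the 244 pairs counted in this class, which 171 reactions make up, 0.8 kcal/mol is the median size of a barrier's move and 0.2 kcal/mol that of a gap's; eight of ten gaps move by 0.5 kcal/mol or less; the order that is called in the gas phase, in 162 pairs, stands in the conductor-like model of acetonitrile in 152, is turned round in none and is too close to call in 10; this pair is among those counted.

Where a further pair of the class comes in, carry the gap over from the gas phase to the conductor-like model of acetonitrile unchanged and allow 0.5 kcal/mol, which covers eight cases of ten; the barriers themselves move at least twice as far: 0.8 kcal/mol in the median against 0.2 kcal/mol; what is counted is what the change of medium does to a pair's gap, not the error of the continuum model.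

With 1.4 kcal/mol, the move of this pair's gap lies beyond the allowance of 0.5 kcal/mol; the order of the two holds, with the trifluoromethyl member the lower in the gas phase as in the conductor-like model of acetonitrile.

How often such an estimate holds was counted on some computed cases of the class; for further cases it may hold less often.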